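A forecaster working from the drawn structures alone could see the atoms, their connections, the list of bonds that change, the level of theory and the medium; no energy, no length and no charge of the calculation was open to it. The reaction as drawn is `[H]/N=[CH:3]/[NH:4]C/[CH:8]=[CH:2]\C>>[H]/N=[CH:3]/[CH:2](C)[CH:8]1C[NH:4]1`. On the left, C3 carries the imine nitrogen and is single-bonded to N4. N4 bears a hydrogen and a methylene group, that methylene carbon is joined to C8, C8 is double-bonded to C2, and C2 carries the methyl group. On the right, C3 sits on C2, which keeps its methyl group, and the imine is intact at the end of the chain. C8 is now bonded to N4, and with the methylene carbon these two atoms make up a three-membered ring. Read off the two structures, C3-C2 forms, N4-C8 forms, N4-C3 breaks and C8-C2 drops to a single bond.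

The forecaster pictured C3 migrating across the double bond between C8 and C2. It pictured N4 closing onto C8 in the same shift. The forecaster reasoned that N4-C3 would be a strong bond, stabilised by amidine conjugation. It reasoned that breaking this bond would give up that conjugation. The forecaster judged that building a three-membered ring would add to the price. It argued that an ordinary carbon-carbon bond and an isolated imine would fail to repay that price. The forecaster concluded that the step should be markedly uphill and that its barrier should be high. The forecaster reasoned that an uphill step to this ring-closed product should have a late transition state. It expected the new ring to be largely closed at that point, and it expected the new carbon-carbon bond to be advanced as well. The forecaster inferred its lengths for N4-C3 and C3-C2 from that late geometry.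

The energies come next. Energies are given in electronic energy at ωB97M-V/def2-TZVP//B3LYP-D3(BJ)/def2-SVP in the gas phase, unless something else is named, and a barrier is counted from the minimum at the reactant end of the path. For the overall change the calculation finds a reaction energy of 13.7 kcal/mol in electronic energy between the minima at the two ends of the path at ωB97M-V/def2-TZVP//B3LYP-D3(BJ)/def2-SVP in the gas phase. The next question is the height of the saddle point. The computed profile has a barrier in electronic energy above the minimum at the reactant end of the path at ωB97M-V/def2-TZVP//B3LYP-D3(BJ)/def2-SVP in the gas phase that comes to 78.0 kcal/mol. The blind forecast of 52.0 kcal/mol for the barrier in electronic energy above the minimum at the reactant end of the path at ωB97M-V/def2-TZVP//B3LYP-D3(BJ)/def2-SVP in the gas phase was 26.0 kcal/mol too low.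

The geometry of the saddle point is the next thing to read. There C3, C2, C8 and N4 form a ring of four atoms. The new carbon-carbon bond appears in the optimised structure as C3-C2 at 1.88 Å at the transition state, against C3-C2 at 1.51 Å at the product end of the path. The blind forecast of 2.10 Å for C3-C2 at the transition state was 0.22 Å too long. On the breaking side the structure has N4-C3 at 1.52 Å, against N4-C3 at 1.37 Å at the reactant end of the path. The blind forecast of 1.95 Å for N4-C3 at the transition state was 0.43 Å too long. The ring-closing side carries N4-C8 at 1.67 Å, against N4-C8 at 1.46 Å at the product end of the path.

Bond orders and charges give a second view of the same point. By bond order is meant the Wiberg bond order in the IAO basis, by charge the IAO charge, at B3LYP-D3(BJ)/def2-SVP. The saddle point has C3-C2 with a bond order of 0.57 at the transition state, N4-C8 with a bond order of 0.66 and N4-C3 with a bond order of 0.84. The drawn double bond between the alkene carbons appears as C8-C2 with a bond order of 1.13. For the nitrogen of the new ring, the computed structures place a charge of -0.33 e on N4 at the reactant end of the path and a charge of -0.21 e on N4 at the transition state. The neighbouring ring carbon has a charge of -0.16 e on C8 at the reactant end of the path and a charge of 0.00 e on C8 at the transition state. At the methyl-bearing carbon the calculation places a charge of -0.13 e on C2 at the reactant end of the path and a charge of -0.24 e on C2 at the transition state. The carbon that migrates has a charge of 0.13 e on C3 at the reactant end of the path and a charge of 0.11 e on C3 at the transition state.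

The sequence of the bond changes comes next. Along the path the bonds change in one stage. Along the path N4-C3 lags behind C3-C2, and along the path N4-C3 lags behind N4-C8. Along the path N4-C8 and C3-C2 change together. For the two new bonds, C3-C2 has covered 57% of the way to its product bond order at the transition state, and N4-C8 has covered 67% of the way to its product bond order. For the bond that breaks, N4-C3 has covered 29% of the way to its product bond order. On average the three forming and breaking bonds stand at 51% of their change in bond order, and the structure has a synchronicity of 0.79 at the transition state. That leaves the position of the saddle point along the path: the blind forecast that the transition state would be late does not hold: the transition state is central.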